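`C[CH2:1][OH:5].COC(C)(C)[CH:4]=[O:7]>>C[CH:1]=[O:5].COC(C)(C)[CH2:4][OH:7]`

`C[CH2:1][OH:5].CC(C)(CC#N)[CH:4]=[O:7]>>C[CH:1]=[O:5].CC(C)(CC#N)[CH2:4][OH:7]`

As drawn, from left to right, either reaction is an uncatalysed transfer of two hydrogens from an alcohol to a carbonyl group.

The two structures differ at a single place: the carbon next to the aldehyde carbon C4 carries a methoxy group in the methoxy member and a cyanomethyl group, a methylene bearing a cyano group, in the cyanomethyl member. In both members that carbon also holds two methyl groups and has no hydrogen. The changed group stands next to C4, a reacting atom, and on no atom that gains or loses a bond itself. In both members the alcohol is ethanol, with O5 on C1; H1 sits on C1 and H5 on O5, and these are the two hydrogens that travel. The partner is an aldehyde, with C4 double-bonded to O7. Two bonds form, H1-C4 and H5-O7, and two break, H1-C1 and O5-H5. C1-O5 rises to a double bond, and C4-O7 drops to a single bond. Ethanol becomes acetaldehyde. On the other side C4 becomes a methylene carrying a hydroxyl group made of O7 and the former H5, so each aldehyde gives a primary alcohol that keeps its methoxy or cyanomethyl group on the neighbouring carbon.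

The zero of both barriers is the separated molecules; the barriers are given in electronic energy, in the gas phase; at 1.0 kcal/mol or less a gap counts as too close to call; one set of geometries, from B3LYP-D3(BJ)/def2-SVP, serves both levels. At B3LYP/def2-SVP one finds a barrier of 21.8 kcal/mol for the methoxy member and of 23.8 kcal/mol for the cyanomethyl member; the methoxy member's is the lower by 2.0 kcal/mol. At B3LYP-D3(BJ)/def2-SVP the barrier is 16.6 kcal/mol for the methoxy member and 17.3 kcal/mol for the cyanomethyl member; the gap, 0.7 kcal/mol, is too close to call. The methoxy member's barrier moves by -5.2 kcal/mol from B3LYP/def2-SVP to B3LYP-D3(BJ)/def2-SVP, the cyanomethyl member's by -6.5 kcal/mol; the gap between the two, counted as the cyanomethyl member's barrier less the methoxy member's, changes from +2.0 kcal/mol to +0.7 kcal/mol, by 1.3 kcal/mol. Across 251 counted pairs of 227 reactions in this class, the sizes of the moves have these medians: 5.2 kcal/mol for a barrier, 0.6 kcal/mol for a gap; for eight of ten gaps the move is 1.2 kcal/mol or less; counted over the 145 pairs whose gap is called at B3LYP/def2-SVP: the same order at B3LYP-D3(BJ)/def2-SVP in 110, the other order in none, too close to call in 35; this pair is among those counted. For a further pair of this class, the estimate of the gap at B3LYP-D3(BJ)/def2-SVP is the gap at B3LYP/def2-SVP, to within 1.2 kcal/mol in eight cases of ten; against a gap's 0.6 kcal/mol, a barrier's own median move is 5.2 kcal/mol: twice as much or more; what is counted is what the change of level does to a pair's gap, not the error of either level. With 1.3 kcal/mol, the move of this pair's gap lies beyond the allowance of 1.2 kcal/mol; the pair's order, called at B3LYP/def2-SVP, comes too close to call at B3LYP-D3(BJ)/def2-SVP.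

How often such an estimate holds was counted on some computed cases of the class; for further cases it may hold less often.

B3LYP-D3(BJ)/def2-SVP puts the barriers too low: on the same geometries ωB97M-V/def2-TZVP gives 25.7 kcal/mol for the methoxy member and 26.2 kcal/mol for the cyanomethyl member.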